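Which bonds change, and between which atoms, in `C[n:8]1[n:1][n:3][c:9](CC(F)F)[n:7]1>>C[N-:8][N+:7]#[C:9]CC(F)F.[N:1]#[N:3]`, and what does each reacting atom bear at the end of the step? The reactant `C[n:8]1[n:1][n:3][c:9](CC(F)F)[n:7]1` carries two groups on its ring: a methyl group on N8 and, on C9, a difluoroethyl chain, whose methylene carbon is bonded to C9 and whose other carbon holds both fluorine atoms. As drawn, from left to right, this step is a loss of dinitrogen from a 2,5-disubstituted tetrazole to a nitrile imine.

The reactant has one ring of five atoms, four of them nitrogen and one carbon. Read round the ring, N8 is bonded to N1, N1 to N3, N3 to C9, C9 to N7, and N7 to N8. N1, N3 and N7 carry no substituent, and N7 stands between the two ring atoms that do. The reactant is drawn with no formal charges.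

Two ring bonds break in this step: N8-N1 and C9-N3. These are the two ring bonds that tie N1 and N3 to the remaining ring atoms, and those two nitrogen atoms then form a molecule of their own, `[N:1]#[N:3]`, in which N1-N3 rises to a triple bond. N7 stays bonded to both N8 and C9, and the three atoms make up the open chain of `C[N-:8][N+:7]#[C:9]CC(F)F`. In that chain C9-N7 rises to a triple bond. N8 now has two bonds, to the methyl carbon and to N7, and bears a formal negative charge. N7 bears a formal positive charge, and C9 has N7 and the methylene carbon as its two neighbours. No bond forms between atoms that were unbonded in the reactant, and the bonds within the methyl group and the chain stay as drawn.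

B3LYP-D3(BJ)/def2-SVP for energies, geometries and harmonic frequencies alike, an ideal gas at 298.15 K and 1 atm; in this class one molecule passes through the saddle point, and barriers count from the reactant at its lowest located minimum. A Gibbs free energy of activation adds to the electronic barrier the changes in zero-point energy, thermal enthalpy and, times minus the temperature, entropy. 45.6 kcal/mol in electronic energy, 40.6 kcal/mol in free energy: a correction of -5.0 kcal/mol. By itself the entropy term is -1.9 kcal/mol: on one molecule's way to the saddle point, translation and nearly all rotation stay as they were. 197 reactions of the class are counted: their median correction is -4.7 kcal/mol, and four of five run from -5.0 kcal/mol to -4.1 kcal/mol; here it lies at the lower end of that range. For a further reaction of the class: its electronic barrier less 4.7 kcal/mol, margin 0.6 kcal/mol: enough in at least four of five counted reactions. For this reaction the median correction gives 40.9 kcal/mol, the computed barrier 40.6 kcal/mol: a gap of 0.3 kcal/mol, inside the margin.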